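Which bonds change when the lactone in `COc1cccc([C@:8]2(C(F)(F)F)[CH2:1][C:3](=O)[O:7]2)c1>>COc1cccc([C:8](C(F)(F)F)=[O:7])c1.O=[C:3]=[CH2:1]` comes apart, and how high is the barrier of this step?

C1-C8 and O7-C3 have to break, C1-C3 rises to a double bond, and C8-O7 rises to a double bond. No bond forms between atoms that were apart in the reactant. All four bonds lie in the four-membered ring of the reactant, whose atoms run C8, C1, C3, O7 and back to C8. The two bonds that break stand opposite each other in that ring, so it falls into two fragments of two ring atoms each.

One fragment keeps C1 and C3. C1 is the methylene end: its neighbours in the reactant are C8, C3 and two hydrogens, and in the product they are C3 and the two hydrogens. C3 is the carbonyl carbon of the lactone. It keeps its exocyclic oxygen, parts from O7 and ends as the middle carbon of the ketene `C=C=O`.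

The other fragment keeps C8 and O7. C8 is the quaternary carbon of the reactant, a stereocentre as drawn, with O7, C1, the trifluoromethyl group and the aryl ring as its four neighbours. In the ketone `COc1cccc([C:8](=[O:7])C(F)(F)F)c1` it has three neighbours: O7, the trifluoromethyl group and the aryl ring. O7, the ring oxygen of the lactone, has become the carbonyl oxygen of this ketone. Neither product has a stereocentre as drawn. The methoxy group stands meta to C8 on the aryl ring, and no bond of the aryl ring, the methoxy group or the trifluoromethyl group is among those that change. The step turns one molecule into two.

No structure was relaxed in a solvent: each number there rests on single points at the gas-phase geometries and is set against the gas phase; energies are electronic, at B3LYP-D3(BJ)/def2-SVP, the barrier counted from the minimum at the reactant end of the path; 0.5 kcal/mol or less counts as about the same. In the calculation this ring cleavage has a barrier of 52.3 kcal/mol in the gas phase. Acetonitrile raises the barrier by 2.4 kcal/mol in the conductor-like model and raises it by 3.3 kcal/mol in SMD. Toluene raises the barrier by 1.3 kcal/mol in the conductor-like model and raises it by 1.8 kcal/mol in SMD. Acetonitrile leaves the barrier 1.1 kcal/mol above where toluene leaves it, both in the conductor-like model. The charges are IAO charges. The labelled atoms are C1, C3, O7 and C8, the atoms of the lactone ring as drawn, and the bonds that change at them are C1-C8 and O7-C3, which break, and C1-C3 and C8-O7, which gain double-bond character. The labelled atoms bear 0.20 e more charge, whatever its sign, at the transition state than at the reactant end of the path. Of every 100 steps computed alike whose labelled atoms bear over 0.10 e more charge, signs aside, at the transition state, acetonitrile in the conductor-like model lowers the barrier in 62, leaves it about the same in 21 and raises it in 17: this step is one of the 17 with the higher barrier; in SMD acetonitrile raises this step's barrier. On the same geometries the more reliable ωB97M-V/def2-TZVP gives this step a gas-phase barrier of 59.7 kcal/mol.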